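Two groups sit on neighbouring carbons of the benzene ring in `CC(C)Cc1cccc[c:5]1[C:9](=O)[N:2]=[N+:6]=[N-:3]`: C5 carries the carbonyl carbon C9, and the ring carbon next to C5 carries an isobutyl group, joined through its methylene carbon. C9 bears a doubly bonded oxygen and is also bonded to N2, the inner nitrogen of an azide group. That group runs from N2 through N6 to N3, and as drawn N6 carries a formal positive charge and N3 a formal negative charge. None of the five labelled atoms bears a hydrogen. The reaction as drawn is `CC(C)Cc1cccc[c:5]1[C:9](=O)[N:2]=[N+:6]=[N-:3]>>CC(C)Cc1cccc[c:5]1[N:2]=[C:9]=O.[N:6]#[N:3]`. As drawn, from left to right, this step is a Curtius rearrangement.

The account of the step comes from reading the two sides atom by atom. On the right stand two molecules: the isocyanate `CC(C)Cc1cccc[c:5]1[N:2]=[C:9]=O` and dinitrogen, `[N:6]#[N:3]`. In the isocyanate the ring carbon C5 is bonded directly to N2, so the new bond C5-N2 forms. C5 and C9 are unbonded on the right, so C5-C9 breaks. N2 and N6 are also unbonded on the right, so N2-N6 breaks, and N6 and N3 leave as the dinitrogen molecule. One bond therefore forms and two break, all in the same step. Two further bonds change in order. C9-N2, a single bond on the left, rises to a double bond, and C9 keeps its oxygen, so that it stands between two double bonds in the product. N6-N3 is drawn double on the left and triple on the right, and the two formal charges of the azide group are absent from the right-hand side. The carbonyl oxygen stays on C9 throughout. The benzene ring and the isobutyl group appear unchanged on both sides of the reaction. In the product the isobutyl group stands on the ring carbon next to C5, and C5 carries N2 in the place of C9.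

Counted from the minimum at the reactant end of the path, the energies are electronic, at B3LYP-D3(BJ)/def2-SVP in the gas phase; how far a bond has come is measured by the share made of its change in Wiberg bond order from end to end of the path. 37.4 kcal/mol up to the saddle point, -49.3 kcal/mol from end to end of the path. The saddle point in numbers: C5-N2 2.13 Å (bond order 0.18), C5-C9 1.55 Å (bond order 0.81) and N2-N6 1.76 Å (bond order 0.52). 34%: so far, on the mean, the three forming and breaking bonds have come at the saddle point; over 165 steps of the class, computed alike, the median is 35%, and the middle eight tenths run from 33% to 36%: this step lies at the lower edge of that span, within a point of its end. Halved at the median of their reaction energies, -47.7 kcal/mol, these steps show a median of 35% at the saddle points of the more downhill half and of 35% in the other half: within a point of each other: in this class the two halves do not part; this step is of the more downhill half. Three classes computed alike, in the order of their median reaction energies, each with that median and with the median of how far the bonds have come at its saddle points: this step's class, 165 steps: -47.7 kcal/mol, 35%; a 1,3-dipolar cycloaddition of a nitrone to an alkene, 415 steps: -20.9 kcal/mol, 39%; a [2+2] cycloreversion of a beta-lactone to a ketene and a carbonyl compound, 143 steps: +25.4 kcal/mol, 62%. Eight of ten or more of the steps of this step's class keep within 2 points of its median; allow for as much on a next step of the class. On the same geometries the more reliable ωB97M-V/def2-TZVP gives this step a barrier of 28.5 kcal/mol and a reaction energy of -57.6 kcal/mol. At ωB97M-V/def2-TZVP the median reaction energy for this step's class would be about -56 kcal/mol in place of -47.7 kcal/mol.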